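Three bonds have to change in `Fc1c(F)c(F)[c:8]([C:4](=[O:6])[N-:3][Br:9])c(F)c1F>>Fc1c(F)c(F)[c:8]([N:3]=[C:4]=[O:6])c(F)c1F.[Br-:9]`: C8-N3 forms, C8-C4 breaks and N3-Br9 breaks. As drawn, from left to right, this step is a Hofmann rearrangement of an N-haloamide anion to an isocyanate and a halide ion. Let us read the board slowly, atom by atom, starting from the left side, the single species `[O:6]=[C:4]([N-:3][Br:9])[c:8]1c(F)c(F)c(F)c(F)c1F`. The six-membered ring carries five fluorine atoms, and its sixth carbon, C8, holds C4. C4 has a double bond to O6 and a single bond to N3. N3 carries the formal negative charge and the bromine atom Br9. Now the right side, which holds two species, `[O:6]=[C:4]=[N:3][c:8]1c(F)c(F)c(F)c(F)c1F` and `[Br-:9]`. The same ring is now bonded through C8 directly to N3, and C4 is no longer attached to the ring. N3 has a double bond to C4, C4 has a double bond to O6, and the formal negative charge stands on the bromide ion. The five carbon-fluorine bonds appear on both sides as drawn, and we leave them aside. Reading the two sides against each other, C4-N3 rises to a double bond. Seen from the ring, C8 trades its partner C4 for N3, and Br9 goes off as the anion. C8 stands in two of the bonds we began with, and so does N3.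

We have a few things to settle along the path, and for that we fix our terms. Energies are given in electronic energy at B3LYP-D3(BJ)/ma-def2-SVP (with p functions on hydrogen) in a conductor-like polarizable continuum model of water, unless something else is named, and a barrier is counted from the minimum at the reactant end of the path; the geometries were optimised in that medium too. The bond orders are of Wiberg's kind, in the IAO basis and the charges are IAO charges. The path runs in one stage.

Where does the transition state lie? The transition state lies at 38% of the stretch of the path in which the bonds change. There we watch the carbon C8, the nitrogen N3 and the bromine Br9. 38% into the stretch of the path in which the bonds change, the electronic energy at B3LYP-D3(BJ)/ma-def2-SVP (with p functions on hydrogen) in a conductor-like polarizable continuum model of water stands at 19.1 kcal/mol above the minimum at the reactant end of the path; C8-N3 is 1.85 Å long (bond order 0.41), C8-C4 is 1.63 Å long (0.62), N3-Br9 is 2.54 Å long (0.33). In the calculation, the climb to that point comes out as a 19.1 kcal/mol barrier in electronic energy above the minimum at the reactant end of the path at B3LYP-D3(BJ)/ma-def2-SVP (with p functions on hydrogen) in a conductor-like polarizable continuum model of water. Right beside it stands a 22.4 kcal/mol barrier in electronic energy above the minimum at the reactant end of the path at ωB97M-V/def2-TZVP//B3LYP-D3(BJ)/ma-def2-SVP (with p functions on hydrogen) in a conductor-like polarizable continuum model of water.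

How far along is that saddle point by bond order? The three forming and breaking bonds have made 44% of their change in bond order at the transition state, on average: by that measure (under 40% early, over 60% late) it is central; where it lies on the way, in per cent of the stretch, is another measure. Do the bonds at N3 and C8 change together or one after the other? Along the path C8-N3 lags behind N3-Br9, and along the path C8-C4 lags behind N3-Br9. And at the transition state itself, which has come further, N3-Br9 or the bonds at C8? At the transition state, N3-Br9 is further along than C8-N3, and N3-Br9 is further along than C8-C4 at the transition state.

Next we return to C8 and its two partners, N3 and C4. 75% into the stretch of the path in which the bonds change, the electronic energy at B3LYP-D3(BJ)/ma-def2-SVP (with p functions on hydrogen) in a conductor-like polarizable continuum model of water stands at 6.1 kcal/mol below the minimum at the reactant end of the path; C8-N3 is 1.47 Å long (bond order 0.91), C8-C4 is 1.94 Å long (0.14), N3-Br9 is 2.89 Å long (0.01). At 75% of that stretch the path is not yet at its end: the energy there lies 33.5 kcal/mol above the minimum at the product end of the path. The step as a whole carries a reaction energy in electronic energy between the minima at the two ends of the path at B3LYP-D3(BJ)/ma-def2-SVP (with p functions on hydrogen) in a conductor-like polarizable continuum model of water that comes to -39.6 kcal/mol.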